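`CO/[C:1]([CH+:2][CH:5]=[CH2:4])=[CH:8]\Cl`

Take the bond C4-C8, which has to be made in `CO/[C:1]([CH+:2][CH:5]=[CH2:4])=[CH:8]\Cl>>CO[C:1]1=[CH:2][CH+:5][CH2:4][C@@H:8]1Cl`, and ask what has to be broken. The step drawn here, read from left to right, is a 4 pi electrocyclic ring closure of a pentadienyl cation. So what do you have on the left? You have an open chain of five carbons, running C4, C5, C2, C1, C8, and the whole species is a cation. Where is the positive charge drawn? It stands on C2, the middle carbon of the chain, which bears one hydrogen and lies between the two drawn double bonds, C4-C5 on one side and C1-C8 on the other. Now look at the two ends, because these are the reacting atoms that meet. C4 is a methylene end. C8 bears one hydrogen and a chlorine atom. What stands on the inner carbons? C5 bears one hydrogen, and C1 bears the methoxy group and no hydrogen. So which bonds change as drawn? C4-C8 forms, and that is the one new bond. No bond breaks in this step. C4-C5 drops to a single bond, and C1-C8 drops to a single bond. What do you get on the right? The new bond closes a five-membered ring of C1, C2, C5, C4 and C8. Count the double bonds: you had two on the left, and you have one on the right, drawn between C1 and C2. The positive charge is now drawn on C5, C4 is a ring methylene, and C8, with its chlorine atom and hydrogen, is a stereocentre. The methoxy group stays on C1. On geometries from B3LYP-D3(BJ)/def2-SVP throughout: electronic energies in the gas phase, with barriers from the reactant at its lowest located minimum. This step's barrier is 8.3 kcal/mol at B3LYP/def2-SVP and 6.8 kcal/mol at B3LYP-D3(BJ)/def2-SVP: it moves by -1.5 kcal/mol. In its class, 188 steps computed alike, the same change comes to -1.3 kcal/mol in the median and to between -2.4 kcal/mol and -0.2 kcal/mol in eight of ten: this step lies inside that span. In eight of ten or more of these steps the class's median, added to the barrier at B3LYP/def2-SVP, gave the barrier at B3LYP-D3(BJ)/def2-SVP to within 1.1 kcal/mol: on a next step of the class computed alike allow for that much. This step's own sum, 7.0 kcal/mol, misses its barrier at B3LYP-D3(BJ)/def2-SVP by 0.2 kcal/mol: within the allowance; taken as it is, the barrier at B3LYP/def2-SVP misses that at B3LYP-D3(BJ)/def2-SVP by 1.5 kcal/mol; this step is itself among the 188 steps counted.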